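On the nitrile sulfide `[CH:2]#[N+:1][S-:3]` a hydrogen sits on C2, with N1 next to it and S3 at the far end. On the alkene `CC(=O)O[CH:8]=[C:6](C)C` two methyl groups sit on C6 and an acetoxy group sits on C8. The reaction is drawn as `[CH:2]#[N+:1][S-:3].CC(=O)O[CH:8]=[C:6](C)C>>CC(=O)O[C@H:8]1[S:3][N:1]=[CH:2][C:6]1(C)C`: C2-C6 forms, S3-C8 forms, and the two molecules close into a ring that also holds N1.

What is changed in the second reaction? Its nitrile sulfide `N#CC[C:2]#[N+:1][S-:3]` carries a cyanomethyl group on C2 in place of the hydrogen, and the alkene stays the same. The change sits directly on an atom that gains a bond, with a methylene between C2 and the cyano group.

What should that group do to the barrier? From the structures one would expect the cyano group to help the reaction by induction, but only weakly across the methylene. The forecaster reasoned that any group on C2 would also meet the two methyl groups on C6 as the new bond forms. It judged that this cost and the bending of the dipole would outweigh the electronic help. The forecaster concluded that the hydrogen member would have the lower barrier and estimated the gap by which it would lie below.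

Energies are given in electronic energy at ωB97M-V/def2-TZVP//B3LYP-D3(BJ)/def2-SVP in the gas phase, unless something else is named, and a barrier is counted from the separated molecules. Concerning the order of the two barriers, the blind forecast that the hydrogen member would have the lower barrier does not hold: the barrier in electronic energy above the separated molecules at ωB97M-V/def2-TZVP//B3LYP-D3(BJ)/def2-SVP in the gas phase for the cyanomethyl member, 9.2 kcal/mol, is lower than that for the hydrogen member, 11.0 kcal/mol. The blind forecast of 2.0 kcal/mol for the gap by which the hydrogen member would lie below the other, both barriers taken in electronic energy above the separated molecules at ωB97M-V/def2-TZVP//B3LYP-D3(BJ)/def2-SVP in the gas phase, came out 3.8 kcal/mol too large. In the calculation, the barrier in electronic energy above the separated molecules at ωB97M-V/def2-TZVP//B3LYP-D3(BJ)/def2-SVP in the gas phase of the cyanomethyl member lies 1.8 kcal/mol below that of the hydrogen member. For comparison, the barrier in electronic energy above the separated molecules at B3LYP-D3(BJ)/def2-SVP in the gas phase for the cyanomethyl member, 3.9 kcal/mol, is lower than that for the hydrogen member, 6.0 kcal/mol.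

What has the cyanomethyl group done at the transition state? The changed carbon is C2, and the question begins with the bond that this carbon makes. C2-C6 at the transition state of the cyanomethyl member, 2.27 Å, is longer than that bond at the transition state of the hydrogen member, 2.19 Å.

What about S3-C8, at the other end of the dipole? S3-C8 at the transition state of the hydrogen member, 2.91 Å, is longer than that bond at the transition state of the cyanomethyl member, 2.83 Å.

How far has each bond come in either member? By bond order is meant the Wiberg bond order in the IAO basis, at B3LYP-D3(BJ)/def2-SVP. The two members are about the same in the share of its change in bond order that C2-C6 has made and the share of its change in bond order that S3-C8 has made, all at the transition state. Placed on the path, the transition state is early in both members.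

Where does the step end? The hydrogen member ends in `CC(=O)O[C@H:8]1[S:3][N:1]=[CH:2][C:6]1(C)C`, and the cyanomethyl member ends in `CC(=O)O[C@@H:8]1[S:3][N:1]=[C:2](CC#N)[C:6]1(C)C`, with the group still on C2. The reaction energy in electronic energy between the separate, relaxed molecules of the two sides at ωB97M-V/def2-TZVP//B3LYP-D3(BJ)/def2-SVP in the gas phase for the hydrogen member, -53.0 kcal/mol, is higher than that for the cyanomethyl member, -58.9 kcal/mol.

Does the barrier go along with the S3-C8 distance at the transition state?

In this pair the lower barrier in electronic energy above the separated molecules at ωB97M-V/def2-TZVP//B3LYP-D3(BJ)/def2-SVP in the gas phase goes with the shorter S3-C8 distance at the transition state.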